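Which bonds have to change in this rearrangement, and what becomes of its barrier when the calculation changes?

In `C/N=[C:9](\O)[C:7]([OH:5])=[C:6](C)C>>[H]/[O+:5]=[C-:7]/[C:6](C)(C)/[C:9](O)=N/C`, C9-C6 forms and C9-C7 breaks. This step is classed by the bonds that change in it: a carbon-carbon bond forms, a carbon-carbon bond breaks, a carbon-oxygen single bond becomes a double bond and a carbon-carbon double bond becomes a single bond; the other members are steps that start from one molecule, taken from a public data set and computed anew, that share this pattern. Membership goes by the changing bonds and by which of them share an atom, not by what else the molecule bears; the largest member has 10 non-hydrogen atoms.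

The reactant is a single open-chain molecule. C9 carries a hydroxyl group, a double bond to a nitrogen that bears a methyl group, and a bond to C7. C7 carries the hydroxyl group of O5 and a double bond to C6, and C6 carries two methyl groups. The whole unit built on C9 changes its carbon neighbour: it leaves C7 for C6, the atom next along the chain. C7-O5 rises to a double bond, and C7-C6 drops to a single bond. At the saddle point C9, C7 and C6 form a ring of three atoms, and O5 lies outside it. In the product C6 bears four carbons: C7, C9 and the two methyl groups. C7 has two neighbours, C6 and O5, and carries a formal negative charge, while O5, with its hydrogen, carries a formal positive charge.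

Geometries from B3LYP-D3(BJ)/def2-SVP; on them electronic energies in the gas phase, barriers from the minimum at the reactant end of the path. 72.7 kcal/mol at B3LYP-D3(BJ)/def2-SVP, 69.2 kcal/mol at ωB97M-V/def2-TZVP: this step's barrier moves by -3.5 kcal/mol between the two. In its class, 73 steps computed alike, the same change comes to -2.7 kcal/mol in the median and to between -4.4 kcal/mol and -0.3 kcal/mol in eight of ten: this step lies inside that span. For a next step computed alike expect the barrier at ωB97M-V/def2-TZVP within 2.4 kcal/mol of its barrier at B3LYP-D3(BJ)/def2-SVP plus the class's median: the sum lay that near in eight of ten or more of the steps counted. This step's own barriers, 72.7 kcal/mol at B3LYP-D3(BJ)/def2-SVP and 69.2 kcal/mol at ωB97M-V/def2-TZVP, differ by 3.5 kcal/mol; with the median added the sum reads 70.0 kcal/mol and misses by 0.8 kcal/mol: within the allowance. This step is one of the 73 steps counted.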